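The bonds to be made and broken are named by the atom labels of the reaction `[H]/N=[CH:8]\[C@@H:5](C)/[C:4](N)=[CH:3]\O>>[H]/N=[CH:8]\[C@H:3](O)/[C:4](N)=[CH:5]\C`. The bonds that change in this step: a carbon-carbon bond forms, a carbon-carbon bond breaks, a carbon-carbon single bond becomes a double bond and a carbon-carbon double bond becomes a single bond; the members of its class, steps that start from one molecule, drawn from two public data sets and recomputed here, share this pattern. The sorting looks at the changing bonds and at which of them share an atom, at nothing beyond in the molecule; the members hold up to 10 non-hydrogen atoms. C3-C8 forms and C5-C8 breaks. The reactant is an open chain with no ring. C8 is the carbon of an imine: it carries one hydrogen, is double-bonded to a nitrogen that bears one hydrogen, and is joined by a single bond to C5. C5 is a stereocentre with four different neighbours: C8, C4, a methyl group and a hydrogen. C4 bears an amino group and is double-bonded to C3, and C3 carries a hydroxyl group and a hydrogen, an enol end. The imine carbon C8 therefore changes its point of attachment between the two outer carbons of the stretch C5, C4, C3. In the same step, C5-C4 rises to a double bond and C4-C3 drops to a single bond. At the saddle point the reacting atoms C3, C4, C5 and C8 form a ring of four atoms. In the product, C3 is the new stereocentre, bearing the hydroxyl group, a hydrogen, C4 and C8, and C5 carries the methyl group and a hydrogen on the new double bond to C4. In this class one molecule passes through the saddle point; its barriers here are measured from the minimum at the reactant end of the path, at B3LYP-D3(BJ)/def2-SVP, gas phase, on that level's own geometries and harmonic frequencies. Vibrations keep half a quantum each even at absolute zero: the zero-point energy; its change on the way to the saddle point goes into the barrier. This step's barrier: 64.8 kcal/mol in electronic energy, 61.8 kcal/mol with zero-point energy; the correction is -3.0 kcal/mol. 812 steps counted for the class: a median correction of -2.6 kcal/mol, four in five between -3.5 kcal/mol and -1.4 kcal/mol; this step's correction lies inside that range. For a further step of the class: its electronic barrier less 2.6 kcal/mol, margin 1.2 kcal/mol: enough in at least four of five counted steps. The rule's answer for this step is 62.2 kcal/mol, the calculated barrier 61.8 kcal/mol; they part by 0.4 kcal/mol: inside the margin.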